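`CC(C)(C)[S@@H+:9][Si-:6](C)C`

Start with the two bonds at stake: Si6-H9 has to form and S9-H9 has to break. Here is the step as drawn: `CC(C)(C)[S@@H+:9][Si-:6](C)C>>CC(C)(C)[S:9][SiH:6](C)C`. What do you see on the left? S9 carries a tert-butyl group, H9 and Si6, and it bears a formal positive charge; Si6 carries two methyl groups and bears a formal negative charge. And on the right? Both formal charges are gone, the former H9 is bonded to Si6, and S9 keeps its tert-butyl group and its link to Si6.

The step drawn here, read from left to right, is a shift of a hydrogen from sulfur to silicon in the Lewis adduct of a silylene with a single thiol molecule, the second half of the insertion into the S-H bond, computed in the gas phase.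

So one hydrogen has to pass from S9 to Si6. Two questions stand open for you. How high is the barrier for that shift? And how far apart do the numbers for this one saddle point lie when you change the level of theory?

The saddle point and the minima on both sides were optimised at B3LYP-D3(BJ)/def2-SVP, in the gas phase, and every other level you meet today is a single point on those geometries. Unless something else is named, barriers are counted from the reactant at its lowest located minimum and given in electronic energy, in the gas phase, at B3LYP-D3(BJ)/def2-SVP.

What does the geometry's own level say? The calculation gives a barrier that comes to 13.1 kcal/mol above the reactant at its lowest located minimum, in electronic energy at B3LYP-D3(BJ)/def2-SVP in the gas phase. And the two ends of the step? For those you get a reaction energy that comes to -50.2 kcal/mol between the reactant and the product, each at its lowest located minimum, in electronic energy at B3LYP-D3(BJ)/def2-SVP in the gas phase.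

Now leave the geometries alone and change the basis set. What is the barrier there? On those same geometries you find a barrier that comes to 14.3 kcal/mol above the reactant at its lowest located minimum, in electronic energy at B3LYP-D3(BJ)/6-31G(d)//B3LYP-D3(BJ)/def2-SVP in the gas phase. The two ends of the step stand at a reaction energy that comes to -52.4 kcal/mol between the reactant and the product, each at its lowest located minimum, in electronic energy at B3LYP-D3(BJ)/6-31G(d)//B3LYP-D3(BJ)/def2-SVP in the gas phase. Set that barrier beside the one you started with: going from B3LYP-D3(BJ)/def2-SVP to B3LYP-D3(BJ)/6-31G(d)//B3LYP-D3(BJ)/def2-SVP, in electronic energy in the gas phase, raises the barrier, counted from the reactant at its lowest located minimum, by 1.2 kcal/mol.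

Next comes another functional. How high is the barrier now? On the same geometries, the answer is a barrier that comes to 15.7 kcal/mol above the reactant at its lowest located minimum, in electronic energy at M06-2X/6-311+G(d,p)//B3LYP-D3(BJ)/def2-SVP in the gas phase. For the ends of the step, you find a reaction energy that comes to -50.7 kcal/mol between the reactant and the product, each at its lowest located minimum, in electronic energy at M06-2X/6-311+G(d,p)//B3LYP-D3(BJ)/def2-SVP in the gas phase. Once more, take the starting level as your reference: going from B3LYP-D3(BJ)/def2-SVP to M06-2X/6-311+G(d,p)//B3LYP-D3(BJ)/def2-SVP, in electronic energy in the gas phase, raises the barrier, counted from the reactant at its lowest located minimum, by 2.6 kcal/mol.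

The final level keeps the functional of the one before and brings another basis set. What comes out for the barrier? Here the calculation has a barrier that comes to 15.7 kcal/mol above the reactant at its lowest located minimum, in electronic energy at M06-2X/def2-TZVP//B3LYP-D3(BJ)/def2-SVP in the gas phase. Its figure for the ends of the step is a reaction energy that comes to -52.3 kcal/mol between the reactant and the product, each at its lowest located minimum, in electronic energy at M06-2X/def2-TZVP//B3LYP-D3(BJ)/def2-SVP in the gas phase. One last time, against the starting level: going from B3LYP-D3(BJ)/def2-SVP to M06-2X/def2-TZVP//B3LYP-D3(BJ)/def2-SVP, in electronic energy in the gas phase, raises the barrier, counted from the reactant at its lowest located minimum, by 2.6 kcal/mol.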